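Student: What does it do to the barrier of this ring closure if the hydrogen on nitrogen is swapped for a hydroxy group?

Tutor: Start with what is drawn. The hydroxy member is `C=C([CH:6]=[C:5]=[CH2:9])[N:1](C)O`, the hydrogen member `C=C([CH:6]=[C:5]=[CH2:9])[NH:1]C`. In both, N1 carries a methyl group and sits on a carbon that also bears an exocyclic methylene group and C6. C6 is the inner end of an allene, C5 its middle carbon and C9 its terminal methylene. The step is `C=C([CH:6]=[C:5]=[CH2:9])[N:1](C)O>>C=C1[CH-:6][C:5](=[CH2:9])[N+:1]1(C)O` for the hydroxy member. N1-C5 forms, which closes a four-membered ring; as drawn, nitrogen takes a formal positive charge, C6 a formal negative one, and C5-C6 drops to a single bond. The group that varies stands directly on N1, an atom that gains a bond.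

From the structures alone a forecaster reasoned as follows. It expected the barrier to depend on how willingly the nitrogen lone pair is given toward the allene. The forecaster thought that oxygen on nitrogen would pull density away, and that the growing positive charge would be tolerated less well. It reasoned that repulsion between the neighbouring lone pairs could work the other way, but it expected the inductive pull and the added size of the group to outweigh that. The forecaster expected the hydrogen member to react more easily, with a gap that would be moderate.

Before any energy, the convention: energies are given in electronic energy at ωB97M-V/def2-TZVP//B3LYP-D3(BJ)/def2-SVP in the gas phase, unless something else is named, and a barrier is counted from the minimum at the reactant end of the path. On which member comes first, the blind forecast that the hydrogen member would have the lower barrier does not hold: the barrier in electronic energy above the minimum at the reactant end of the path at ωB97M-V/def2-TZVP//B3LYP-D3(BJ)/def2-SVP in the gas phase for the hydroxy member, 34.8 kcal/mol, is lower than that for the hydrogen member, 43.9 kcal/mol. The barrier in electronic energy above the minimum at the reactant end of the path at ωB97M-V/def2-TZVP//B3LYP-D3(BJ)/def2-SVP in the gas phase of the hydroxy member lies 9.1 kcal/mol below that of the hydrogen member. The blind forecast of 3.0 kcal/mol for the gap by which the hydrogen member would lie below the other, both barriers taken in electronic energy above the minimum at the reactant end of the path at ωB97M-V/def2-TZVP//B3LYP-D3(BJ)/def2-SVP in the gas phase, came out 12.1 kcal/mol too large.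

Now look at each transition state, beginning with the new bond at the substituted atom. A word on terms: by bond order is meant the Wiberg bond order in the IAO basis, by charge the IAO charge, at B3LYP-D3(BJ)/def2-SVP. For the bond itself, the share of its change in bond order that N1-C5 has made at the transition state of the hydrogen member, 60%, and that at the transition state of the hydroxy member, 59%, are about the same. Turning to the atom that bears the varied group, the charge on N1 at the transition state of the hydroxy member, 0.11 e, is more positive than that at the transition state of the hydrogen member, -0.19 e. Its bonding partner shows a charge of 0.12 e on C5 at the transition state of the hydroxy member, and in the other case a charge of 0.14 e on C5 at the transition state of the hydrogen member. As for the place along the path, the transition state of the hydroxy member is central, while the transition state of the hydrogen member is late.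

Where does the step end? At the ring-closed minima, the reaction energy in electronic energy between the minima at the two ends of the path at ωB97M-V/def2-TZVP//B3LYP-D3(BJ)/def2-SVP in the gas phase for the hydroxy member, 25.8 kcal/mol, is lower than that for the hydrogen member, 32.2 kcal/mol.

Finally, the geometries' own method. There the calculation finds a 33.5 kcal/mol barrier in electronic energy above the minimum at the reactant end of the path at B3LYP-D3(BJ)/def2-SVP in the gas phase for the hydroxy member. Its counterpart comes to a 42.6 kcal/mol barrier in electronic energy above the minimum at the reactant end of the path at B3LYP-D3(BJ)/def2-SVP in the gas phase for the hydrogen member.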